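The first reaction is drawn as `C[CH2:11][O:10]N.N/[CH:3]=[CH:2]\N>>C[CH2:11][CH:3](N)[CH:2](N)[O:10]N`, and the second reaction as `[H]/N=[C:4]1\CC(=C)[NH:12]1.[H][H]>>[H]/N=[CH:4]\CC(=C)[NH2:12]`.

Between the ethoxyamine adding across a diamino alkene and the hydrogen molecule opening a four-membered ring, which has the higher barrier once free energy is counted, and how do the two stand in electronic energy?

The first reaction starts from an ethoxyamine. In `C[CH2:11][O:10]N` an ethyl group sits on oxygen, with C11 as its methylene carbon. O10 is bonded to C11 and to the nitrogen of an amino group.

The alkene `N/[CH:3]=[CH:2]\N` has its double bond between C2 and C3. Each of these two carbons bears an amino group and one hydrogen.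

Two new bonds appear in this step: C11-C3 forms and O10-C2 forms. C11-O10 breaks in the same step. C2-C3 drops to a single bond. At the transition state the reacting atoms C11, O10, C2 and C3 make up a ring of four atoms.

The product `C[CH2:11][CH:3](N)[CH:2](N)[O:10]N` has a chain of four carbons: the methyl carbon, C11, C3 and C2. C3 bears an amino group. C2 bears an amino group and the oxygen O10, whose own amino group is still in place. The ethyl group has thus moved from oxygen to carbon, and the oxygen has moved to the other alkene carbon. The double bond of the alkene is gone, and the product holds no double bond at all. The methyl carbon stays on C11 throughout, and the hydrogens on C2 and C3 stay where they are.

The second reaction starts from a ring, `[H]/N=[C:4]1\CC(=C)[NH:12]1`. Counted round, the ring holds four atoms: C4, a carbon with two hydrogens, a carbon that bears a methylene group outside the ring, and N12. C4 also carries a doubly bonded nitrogen with a hydrogen on it, an imine group. N12 carries one hydrogen and is bonded to C4 and to the carbon with the methylene group.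

The hydrogen molecule `[H][H]` consists of Ha and Hb, joined by a single bond.

Two new bonds appear here as well: C4-Hb forms and N12-Ha forms. Two bonds go in the same step: Ha-Hb breaks and N12-C4 breaks. At the transition state the reacting atoms C4, N12, Ha and Hb make up a ring of four atoms.

The product `[H]/N=[CH:4]\CC(=C)[NH2:12]` is an open chain. C4 now bears Hb and still holds its imine nitrogen. A carbon with two hydrogens links C4 to the carbon with the methylene group, and that carbon carries N12, now an amino group with Ha on it. The ring is gone, while the imine double bond and the methylene double bond both stand as they stood in the ring compound.

Read side by side, the drawings share a few things. In each reaction two bonds form, and nitrogen groups appear on both sides of each arrow. In each, the reacting atoms make up a ring of four atoms at the transition state.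

They part in what is given up. The first reaction gives up a carbon-carbon double bond, exchanges one carbon-oxygen bond for another and gains a carbon-carbon single bond. One bond breaks there. The second reaction gives up a ring and a carbon-nitrogen bond, and two bonds break there. Its chain ends with the double bonds it began with, whereas the chain of the first reaction ends with none.

Turning to the atoms at the changing bonds in the two drawings, in the second reaction a hydrogen is among the atoms whose bonds form or break, in the first reaction none is; both start from two molecules and end as one; the two are paired because their electronic barriers lie within 5.0 kcal/mol, their heavy atoms within three, they share no molecule and are not of one class.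

All barriers here stand at ωB97M-V/def2-TZVP on geometries from B3LYP-D3(BJ)/def2-SVP in the gas phase; each barrier is counted from the separated molecules.

Temperature 298.15 K; zero-point and thermal terms from a frequency calculation at B3LYP-D3(BJ)/def2-SVP.

The first reaction's barrier in kcal/mol: electronic energy 75.5; with zero-point energy 74.8; enthalpy 74.3; free energy (harmonic, 1 atm) 86.9; free energy (low modes after Grimme, 1 M) 85.5.

For the second reaction, in kcal/mol: 75.4 in electronic energy, 76.9 with zero-point energy, 75.0 as an enthalpy, 83.9 as a free energy (harmonic, 1 atm), 82.0 as a free energy (low modes after Grimme, 1 M).

Moving the standard state from 1 atm to 1 M lowers both free-energy barriers by 1.9 kcal/mol at 298.15 K (RT ln 24.46): in each reaction two molecules become one saddle point.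

What is left of the last step once the standard state is set aside, +0.5 in the first reaction and 0.0 kcal/mol in the second, is the low modes' treatment after Grimme.

The two barriers, within 1.0 kcal/mol of each other in electronic energy, lie 3.5 kcal/mol apart in free energy (low modes after Grimme, 1 M), the first reaction's the higher.

Zero-point energy gives -2.2, the step to enthalpy +1.4, the step to free energy +3.7 and the last step +0.5 kcal/mol to the first reaction's barrier less the second's: in sum +3.4 kcal/mol, from +0.1 kcal/mol in electronic energy to +3.5 kcal/mol in free energy (low modes after Grimme, 1 M); a plus raises the first reaction's barrier against the second's.

The largest of the four parts is that of the step to free energy; in 42 of every 100 pairs of this kind (a hydrogen at the changing bonds in one reaction alone; both from two molecules to one) chosen as this one is, computed alike, in which one step leads at all, the same step leads; what the step to free energy gives, zero-point energy takes back in part.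

Going from enthalpy to free energy (harmonic, 1 atm) moves the first reaction's barrier by +12.6 and the second reaction's by +8.9 kcal/mol: the first reaction's step is the higher by 3.7 kcal/mol.

The first reaction: translation +10.8, rotation +5.8, vibrations -4.0 kcal/mol: together the step of +12.6 kcal/mol from enthalpy to free energy (harmonic, 1 atm).

Of the second reaction's step of +8.9 kcal/mol from enthalpy to free energy (harmonic, 1 atm), translation gives +8.4, rotation +0.9, the vibrations -0.4 kcal/mol.

The gap between the two steps comes from the motion of whole molecules (translation and rotation), 7.3 kcal/mol; 3.6 kcal/mol of it is taken back by the vibrations; in 82 of 100 pairs of this kind in which this step leads the larger of the two differences comes from the motion of whole molecules.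

In this pair the two zero-point steps stand the other way round; in 67 of 100 pairs of this kind the zero-point step is the lower where a hydrogen is among the atoms whose bonds form or break; this share is counted over all pairs of the kind, and asks only which zero-point step is the lower.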